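The bonds to be made stand in the drawing `C[C:7]#[N+:5][CH2-:8].COC(OC)/[CH:9]=[CH:3]/C>>COC(OC)[C@@H:9]1[CH2:8][N:5]=[C:7](C)[C@H:3]1C`: C7-C3 and C8-C9 form, C3-C9 drops to a single bond, and C7-N5 drops to a double bond. C7 carries a methyl group and C8 is a methylene end of the same partner. In the alkene, C3 carries a methyl group and C9 a carbon with two methoxy groups. The product is a five-membered ring that holds N5.

The step drawn here, read from left to right, is a 1,3-dipolar cycloaddition of a nitrile ylide to an alkene.

The saddle point and the minima on both sides were optimised at B3LYP-D3(BJ)/def2-SVP in the gas phase, and every further level here is a single point on those geometries. How high is the barrier, and how far does the number differ from level to level? Here the level is B3LYP-D3(BJ)/def2-SVP in the gas phase, energies are told in electronic energy and a barrier is measured from the separated molecules, save where something else is named. The calculation finds a barrier of 3.2 kcal/mol above the separated molecules, in electronic energy at B3LYP-D3(BJ)/def2-SVP in the gas phase.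

What do the single points say about this saddle point? The opening one brings a barrier of 6.0 kcal/mol above the separated molecules, in electronic energy at B3LYP-D3(BJ)/def2-TZVP//B3LYP-D3(BJ)/def2-SVP in the gas phase. The next yields a barrier of 2.3 kcal/mol above the separated molecules, in electronic energy at PBE0-D3(BJ)/def2-SVP//B3LYP-D3(BJ)/def2-SVP in the gas phase. A third single point comes to a barrier of 5.3 kcal/mol above the separated molecules, in electronic energy at ωB97X-D/def2-SVP//B3LYP-D3(BJ)/def2-SVP in the gas phase. Its companion has a barrier of 6.8 kcal/mol above the separated molecules, in electronic energy at ωB97X-D/6-311+G(d,p)//B3LYP-D3(BJ)/def2-SVP in the gas phase. The last of the series stands at a barrier of 6.6 kcal/mol above the separated molecules, in electronic energy at ωB97M-V/def2-TZVP//B3LYP-D3(BJ)/def2-SVP in the gas phase.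

And what separates the two ends of the step? The optimised minima show a reaction energy that comes to -74.4 kcal/mol between the separate, relaxed molecules of the two sides, in electronic energy at B3LYP-D3(BJ)/def2-SVP in the gas phase. On those structures, one single point yields a reaction energy that comes to -68.2 kcal/mol between the separate, relaxed molecules of the two sides, in electronic energy at B3LYP-D3(BJ)/def2-TZVP//B3LYP-D3(BJ)/def2-SVP in the gas phase. The next has a reaction energy that comes to -84.5 kcal/mol between the separate, relaxed molecules of the two sides, in electronic energy at PBE0-D3(BJ)/def2-SVP//B3LYP-D3(BJ)/def2-SVP in the gas phase. A third computed value is a reaction energy that comes to -84.1 kcal/mol between the separate, relaxed molecules of the two sides, in electronic energy at ωB97X-D/def2-SVP//B3LYP-D3(BJ)/def2-SVP in the gas phase. Beside it stands a reaction energy that comes to -80.9 kcal/mol between the separate, relaxed molecules of the two sides, in electronic energy at ωB97X-D/6-311+G(d,p)//B3LYP-D3(BJ)/def2-SVP in the gas phase. The series closes with a reaction energy that comes to -80.4 kcal/mol between the separate, relaxed molecules of the two sides, in electronic energy at ωB97M-V/def2-TZVP//B3LYP-D3(BJ)/def2-SVP in the gas phase.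

How far does each barrier lie from the one at the geometry's own level? Taking the single points in the same order, in electronic energy in the gas phase, the change from B3LYP-D3(BJ)/def2-SVP to B3LYP-D3(BJ)/def2-TZVP//B3LYP-D3(BJ)/def2-SVP raises the barrier, counted from the separated molecules, by 2.8 kcal/mol. For the next one, in electronic energy in the gas phase, the change from B3LYP-D3(BJ)/def2-SVP to PBE0-D3(BJ)/def2-SVP//B3LYP-D3(BJ)/def2-SVP moves the barrier, counted from the separated molecules, by 0.9 kcal/mol: the two values count as about the same. Turning to the third, in electronic energy in the gas phase, the change from B3LYP-D3(BJ)/def2-SVP to ωB97X-D/def2-SVP//B3LYP-D3(BJ)/def2-SVP raises the barrier, counted from the separated molecules, by 2.1 kcal/mol. With its companion, in electronic energy in the gas phase, the change from B3LYP-D3(BJ)/def2-SVP to ωB97X-D/6-311+G(d,p)//B3LYP-D3(BJ)/def2-SVP raises the barrier, counted from the separated molecules, by 3.6 kcal/mol. For the last of the series, in electronic energy in the gas phase, the change from B3LYP-D3(BJ)/def2-SVP to ωB97M-V/def2-TZVP//B3LYP-D3(BJ)/def2-SVP raises the barrier, counted from the separated molecules, by 3.4 kcal/mol.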